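`N#CC[C:4]#[N+:5][S-:3].C[C:6]1=[CH:1]CCC1=O>>C[C@:6]12C(=O)CC[C@H:1]1[S:3][N:5]=[C:4]2CC#N`

`FC(F)[C:4]#[N+:5][S-:3].C[C:6]1=[CH:1]CCC1=O>>C[C@:6]12C(=O)CC[C@H:1]1[S:3][N:5]=[C:4]2C(F)F`

Read from left to right, both reactions drawn here are of one class: each is a 1,3-dipolar cycloaddition of a nitrile sulfide to an alkene.

The one change between the two drawings is the group on C4: a cyanomethyl group in the cyanomethyl member, a difluoromethyl group in the difluoromethyl member. The cyanomethyl group is a methylene carbon carrying a cyano group; the difluoromethyl group is a single carbon carrying two fluorine atoms and a hydrogen. Everything else is shared. The nitrile sulfide in each member is a chain of C4, N5 and S3, with C4 triple-bonded to N5, a formal plus charge on N5 and a formal minus charge on S3. The alkene is the same molecule in both members, a ketone in a five-membered ring. Its double bond runs from C6, which bears a methyl group and stands next to the ketone carbon, to C1, which bears one hydrogen. Two bonds form, C4-C6 and S3-C1. C6-C1 drops to a single bond, and C4-N5 is drawn double in the product. The varied group sits on C4, an atom that gains a bond, and stays there in the product. Each product has two five-membered rings sharing one bond. The new ring runs through S3, N5, C4, C6 and C1, and the ketone ring is kept.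

Two barriers that lie 1.0 kcal/mol or less apart count as too close to call; the energies at both levels rest on the geometries optimised at B3LYP-D3(BJ)/def2-SVP; the zero of both barriers is the separated molecules; the barriers are given in electronic energy, in the gas phase.

The barriers at M06-2X/def2-TZVP are 5.1 kcal/mol for the cyanomethyl member and 6.4 kcal/mol for the difluoromethyl member: the two lie 1.3 kcal/mol apart, and the cyanomethyl member has the lower barrier.

At ωB97M-V/def2-TZVP one finds a barrier of 3.2 kcal/mol for the cyanomethyl member and of 4.6 kcal/mol for the difluoromethyl member, a gap of 1.4 kcal/mol with the cyanomethyl member as the lower.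

With the change of level the cyanomethyl member's barrier moves by -1.9 kcal/mol and the difluoromethyl member's by -1.8 kcal/mol; taken as the difluoromethyl member's barrier less the cyanomethyl member's, the gap is +1.3 kcal/mol at M06-2X/def2-TZVP and +1.4 kcal/mol at ωB97M-V/def2-TZVP, a move of 0.1 kcal/mol.

Taking the counted pairs of the class together, 1,039 pairs of 586 reactions, a barrier's move has a median size of 1.3 kcal/mol, a gap's move one of 0.3 kcal/mol, and eight of ten gaps move by no more than 0.5 kcal/mol; counted over the 696 pairs whose gap is called at M06-2X/def2-TZVP: the same order at ωB97M-V/def2-TZVP in 641, the other order in none, too close to call in 55; this pair is one of those counted.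

As for a further pair of this class, the gap at M06-2X/def2-TZVP stands for the gap at ωB97M-V/def2-TZVP, give or take 0.5 kcal/mol in eight cases of ten; a barrier by itself moves by 1.3 kcal/mol in the median, at least twice as far as a gap (0.3 kcal/mol); the 0.5 kcal/mol comes from the spread of the gaps' moves and says nothing of the error of either level.

For this pair the gap's move is 0.1 kcal/mol: within the 0.5 kcal/mol that covers eight cases of ten; the pair's order holds: the cyanomethyl member has the lower barrier at M06-2X/def2-TZVP and at ωB97M-V/def2-TZVP.

How often such an estimate holds was counted on some computed cases of the class; for further cases it may hold less often.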